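Two bonds have to be made in `O=[C:6]=[C:7](Cl)Cl.CC(C)[C:8]#[C:5]C>>CC(C)[C:8]1=[C:5](C)[C:7](Cl)(Cl)[C:6]1=O`: C7-C5 forms and C6-C8 forms. C7-C6 drops to a single bond, and C8-C5, drawn triple on the left, stands double on the right. C7 carries the two chlorines, C6 keeps its oxygen, C5 carries the methyl group and C8 the isopropyl group, so a ring of four carbons closes in the product.

The step drawn here, read from left to right, is a [2+2] cycloaddition of a ketene with an alkyne to a cyclobutenone.

What has to be known before anyone quotes a barrier for this step? To begin with, where the structures come from: the saddle point and the minima on both sides were optimised at B3LYP-D3(BJ)/def2-SVP in the gas phase, and every other level named here is a single point on those geometries. Two questions are then open. How high is the barrier at the level of the geometries? And what number does each other level give for the same saddle point?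

Unless the sentence names something else, read every energy as electronic energy at B3LYP-D3(BJ)/def2-SVP in the gas phase and every barrier as measured from the separated molecules.

For the geometries' own level, the calculation finds a barrier of 4.9 kcal/mol at B3LYP-D3(BJ)/def2-SVP in the gas phase, in electronic energy, above the separated molecules. Beside it stands a -61.0 kcal/mol reaction energy at B3LYP-D3(BJ)/def2-SVP in the gas phase, in electronic energy, between the separate, relaxed molecules of the two sides.

What part of that barrier belongs to the dispersion term? At B3LYP-D3(BJ)/def2-SVP, in electronic energy, the D3(BJ) dispersion term lowers the barrier, counted from the separated molecules, by 8.4 kcal/mol. The level with that term taken away has a barrier of 13.3 kcal/mol at B3LYP/def2-SVP//B3LYP-D3(BJ)/def2-SVP in the gas phase, in electronic energy, above the separated molecules. Its figure for the whole step is a -52.7 kcal/mol reaction energy at B3LYP/def2-SVP//B3LYP-D3(BJ)/def2-SVP in the gas phase, in electronic energy, between the separate, relaxed molecules of the two sides.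

A sceptic next asks for a different level altogether. What of PBE0-D3(BJ)/def2-SVP? The saddle point there lies at a barrier of 2.1 kcal/mol at PBE0-D3(BJ)/def2-SVP//B3LYP-D3(BJ)/def2-SVP in the gas phase, in electronic energy, above the separated molecules, and the two ends of the step are separated by a -69.9 kcal/mol reaction energy at PBE0-D3(BJ)/def2-SVP//B3LYP-D3(BJ)/def2-SVP in the gas phase, in electronic energy, between the separate, relaxed molecules of the two sides. Set against B3LYP-D3(BJ)/def2-SVP, PBE0-D3(BJ)/def2-SVP//B3LYP-D3(BJ)/def2-SVP lowers the barrier, counted from the separated molecules, by 2.8 kcal/mol; both barriers are in electronic energy in the gas phase.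

And M06-2X/6-31G(d)? This single point yields a barrier of 8.2 kcal/mol at M06-2X/6-31G(d)//B3LYP-D3(BJ)/def2-SVP in the gas phase, in electronic energy, above the separated molecules, alongside a -62.5 kcal/mol reaction energy at M06-2X/6-31G(d)//B3LYP-D3(BJ)/def2-SVP in the gas phase, in electronic energy, between the separate, relaxed molecules of the two sides. Set against B3LYP-D3(BJ)/def2-SVP, M06-2X/6-31G(d)//B3LYP-D3(BJ)/def2-SVP raises the barrier, counted from the separated molecules, by 3.3 kcal/mol; both barriers are in electronic energy in the gas phase.

One more level remains to be asked, first on the basis set used so far. The calculation arrives at a barrier of 8.8 kcal/mol at ωB97X-D/def2-SVP//B3LYP-D3(BJ)/def2-SVP in the gas phase, in electronic energy, above the separated molecules, paired with a -65.9 kcal/mol reaction energy at ωB97X-D/def2-SVP//B3LYP-D3(BJ)/def2-SVP in the gas phase, in electronic energy, between the separate, relaxed molecules of the two sides. Set against B3LYP-D3(BJ)/def2-SVP, ωB97X-D/def2-SVP//B3LYP-D3(BJ)/def2-SVP raises the barrier, counted from the separated molecules, by 3.9 kcal/mol; both barriers are in electronic energy in the gas phase.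

What number comes out when only the basis set is changed, from ωB97X-D/def2-SVP to ωB97X-D/def2-TZVP? The answer is a barrier of 11.8 kcal/mol at ωB97X-D/def2-TZVP//B3LYP-D3(BJ)/def2-SVP in the gas phase, in electronic energy, above the separated molecules, next to a -58.9 kcal/mol reaction energy at ωB97X-D/def2-TZVP//B3LYP-D3(BJ)/def2-SVP in the gas phase, in electronic energy, between the separate, relaxed molecules of the two sides. Set against B3LYP-D3(BJ)/def2-SVP, ωB97X-D/def2-TZVP//B3LYP-D3(BJ)/def2-SVP raises the barrier, counted from the separated molecules, by 6.9 kcal/mol; both barriers are in electronic energy in the gas phase.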